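In `CC[N+:5](=[CH2:8])[O-:9].c1cc(C[C:7]#[CH:1])co1>>CC[N:5]1[CH2:8][C:7](Cc2ccoc2)=[CH:1][O:9]1`, two bonds have to be made: C8-C7 and O9-C1. C8-N5, double on the left, drops to a single bond, and C7-C1, a triple bond on the left, stands as a double bond on the right. N5 carries a formal positive charge and O9 a formal negative charge on the left, and both are neutral on the right. N5 keeps its ethyl group, C7 keeps the methylene group that links it to the oxygen ring, and C1 keeps its hydrogen. The new bonds close a five-membered ring of N5, C8, C7, C1 and O9.

The step drawn here, read from left to right, is a 1,3-dipolar cycloaddition of a nitrone to an alkyne.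

Where do the structures of this step come from? The saddle point and the minima on both sides were optimised at B3LYP-D3(BJ)/def2-SVP, and at the saddle point the reacting atoms form a ring of five atoms. Every other level in this text is a single point on those structures. The setting, unless another is named: electronic energy, B3LYP-D3(BJ)/def2-SVP, the gas phase, with a barrier measured from the separated molecules.

What does leaving the geometry's own level do to the barrier? Two of the single-point levels share one functional and differ in basis set. With B3LYP-D3(BJ)/def2-SVP as the reference, M06-2X/6-311+G(d,p)//B3LYP-D3(BJ)/def2-SVP gives a barrier, counted from the separated molecules, that is 5.0 kcal/mol higher, in electronic energy in the gas phase. With the other basis set, with B3LYP-D3(BJ)/def2-SVP as the reference, M06-2X/def2-TZVP//B3LYP-D3(BJ)/def2-SVP gives a barrier, counted from the separated molecules, that is 6.8 kcal/mol higher, in electronic energy in the gas phase. Another functional enters at the next level. With B3LYP-D3(BJ)/def2-SVP as the reference, PBE0-D3(BJ)/def2-TZVP//B3LYP-D3(BJ)/def2-SVP gives a barrier, counted from the separated molecules, that is 2.9 kcal/mol higher, in electronic energy in the gas phase. The last level brings a functional of its own. With B3LYP-D3(BJ)/def2-SVP as the reference, ωB97X-D/6-311+G(d,p)//B3LYP-D3(BJ)/def2-SVP gives a barrier, counted from the separated molecules, that is 5.4 kcal/mol higher, in electronic energy in the gas phase.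

How high, then, is the barrier at each of these levels? Keeping the structures of the saddle point and of the minima on both sides as B3LYP-D3(BJ)/def2-SVP gave them, the barrier in electronic energy above the separated molecules in the gas phase is 8.1 kcal/mol at B3LYP-D3(BJ)/def2-SVP, 13.1 kcal/mol at M06-2X/6-311+G(d,p), 14.9 kcal/mol at M06-2X/def2-TZVP, 11.0 kcal/mol at PBE0-D3(BJ)/def2-TZVP and 13.5 kcal/mol at ωB97X-D/6-311+G(d,p).

What remains open is the energy between the two sides of the step, taken level by level in the same order. The optimisation itself comes to a reaction energy of -50.8 kcal/mol in electronic energy between the separate, relaxed molecules of the two sides at B3LYP-D3(BJ)/def2-SVP in the gas phase. The first of the single points gives a reaction energy of -49.4 kcal/mol in electronic energy between the separate, relaxed molecules of the two sides at M06-2X/6-311+G(d,p)//B3LYP-D3(BJ)/def2-SVP in the gas phase. The second gives a reaction energy of -48.0 kcal/mol in electronic energy between the separate, relaxed molecules of the two sides at M06-2X/def2-TZVP//B3LYP-D3(BJ)/def2-SVP in the gas phase. Next stands a reaction energy of -52.0 kcal/mol in electronic energy between the separate, relaxed molecules of the two sides at PBE0-D3(BJ)/def2-TZVP//B3LYP-D3(BJ)/def2-SVP in the gas phase. The series closes with a reaction energy of -49.4 kcal/mol in electronic energy between the separate, relaxed molecules of the two sides at ωB97X-D/6-311+G(d,p)//B3LYP-D3(BJ)/def2-SVP in the gas phase.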